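`N/[N:6]=[C:4]1\N[CH:9]1[CH:8]=O`

Let us draw the ring of atoms in which the bonds change. At the saddle point the reacting atoms form a ring of four: N6, C4, C9 and C8. We read them off the reactant, `N/[N:6]=[C:4]1\N[CH:9]1[CH:8]=O`. C4 and C9 are neighbours in a three-membered ring whose remaining member is a nitrogen bearing a hydrogen. C4 carries an exocyclic double bond to N6, and N6 carries an amino group. C9 carries the formyl group, whose carbon is C8.

Now the product, `N[N:6]([CH:8]=O)[C:4]1=[CH:9]N1`. The formyl group has left the ring carbon and stands on the nitrogen. In bonds, C8-N6 forms and C9-C8 breaks. The other two sides of the four-atom ring adjust around that: C9-C4 rises to a double bond, and C4-N6 drops to a single bond. So the formyl carbon passes from one end of the three-atom chain C9, C4, N6 to the other end, and the double bond shifts along that chain the opposite way. The small ring of the molecule itself keeps its three atoms throughout.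

What do we want to know? How high is the saddle point of this formyl shift above the reactant minimum? Where does the product minimum lie? And how does the answer depend on the level that we pick for the energy?

One convention for the board: what follows is electronic energy at B3LYP-D3(BJ)/def2-SVP in the gas phase wherever nothing else is named, with each barrier counted from the minimum at the reactant end of the path. The saddle point and the minima on both sides were optimised there, and every other level is a single point on those structures.

We start at the geometry's own level, where we find a barrier in electronic energy above the minimum at the reactant end of the path at B3LYP-D3(BJ)/def2-SVP in the gas phase that comes to 72.6 kcal/mol. For the product side the same calculation has a reaction energy of 29.3 kcal/mol in electronic energy between the minima at the two ends of the path at B3LYP-D3(BJ)/def2-SVP in the gas phase.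

Next we keep the basis set and leave out the dispersion term, which yields a barrier in electronic energy above the minimum at the reactant end of the path at B3LYP/def2-SVP//B3LYP-D3(BJ)/def2-SVP in the gas phase that comes to 73.7 kcal/mol. As for the shift, going from B3LYP-D3(BJ)/def2-SVP to B3LYP/def2-SVP//B3LYP-D3(BJ)/def2-SVP, in electronic energy in the gas phase, raises the barrier, counted from the minimum at the reactant end of the path, by 1.1 kcal/mol. The product end comes with a reaction energy of 29.5 kcal/mol in electronic energy between the minima at the two ends of the path at B3LYP/def2-SVP//B3LYP-D3(BJ)/def2-SVP in the gas phase.

Then we turn to the two levels with the other basis set. One of them delivers a barrier in electronic energy above the minimum at the reactant end of the path at M06-2X/def2-TZVP//B3LYP-D3(BJ)/def2-SVP in the gas phase that comes to 73.7 kcal/mol. Against our starting level, going from B3LYP-D3(BJ)/def2-SVP to M06-2X/def2-TZVP//B3LYP-D3(BJ)/def2-SVP, in electronic energy in the gas phase, raises the barrier, counted from the minimum at the reactant end of the path, by 1.2 kcal/mol. Its companion number is a reaction energy of 27.7 kcal/mol in electronic energy between the minima at the two ends of the path at M06-2X/def2-TZVP//B3LYP-D3(BJ)/def2-SVP in the gas phase.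

The remaining level leaves us with a barrier in electronic energy above the minimum at the reactant end of the path at ωB97M-V/def2-TZVP//B3LYP-D3(BJ)/def2-SVP in the gas phase that comes to 72.9 kcal/mol. Beside it stands a reaction energy of 28.6 kcal/mol in electronic energy between the minima at the two ends of the path at ωB97M-V/def2-TZVP//B3LYP-D3(BJ)/def2-SVP in the gas phase. And for the shift here, going from B3LYP-D3(BJ)/def2-SVP to ωB97M-V/def2-TZVP//B3LYP-D3(BJ)/def2-SVP, in electronic energy in the gas phase, moves the barrier, counted from the minimum at the reactant end of the path, by 0.3 kcal/mol, which counts as about the same.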